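Let us put the step on the board: `CC(C)(c1ccc(Cl)cc1)[S@H+:7][SiH2-:6]>>CC(C)(c1ccc(Cl)cc1)[S:7][SiH3:6]`.

Two bonds concern us: Si6-H7, which forms, and S7-H7, which breaks. The rest of the connectivity is the same on both sides of the arrow. On the left, S7 carries H7, Si6 and a carbon that bears two methyl groups and a benzene ring, with a chlorine across the ring from the point of attachment. S7 has a formal positive charge, and Si6 holds two hydrogens and a formal negative charge. On the right, the former H7 stands on Si6, which now holds three hydrogens, S7 holds two substituents, and neither atom has a formal charge. So one hydrogen travels between two neighbouring atoms, and the pair of formal charges is gone when it arrives.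

The step drawn here, read from left to right, is a shift of a hydrogen from sulfur to silicon in the Lewis adduct of a silylene with a single thiol molecule, the second half of the insertion into the S-H bond, computed in the gas phase.

We have the saddle point and the minima on both sides as optimised at B3LYP-D3(BJ)/def2-SVP, and every other level we use is a single point on those structures. That leaves us with some open questions. How high is the saddle point above the reactant? How far does that height differ from level to level? And how much energy lies between the two ends of the arrow?

For the energies on this board, unless the sentence names something else, read every energy as electronic energy at B3LYP-D3(BJ)/def2-SVP in the gas phase and every barrier as measured from the reactant at its lowest located minimum.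

We take the shifts before the barriers themselves, and we begin on the same basis set: going from B3LYP-D3(BJ)/def2-SVP to B3LYP/def2-SVP//B3LYP-D3(BJ)/def2-SVP, in electronic energy in the gas phase, moves the barrier, counted from the reactant at its lowest located minimum, by 1.0 kcal/mol: the two values count as about the same. Staying on the same structures, we turn to a new basis set: going from B3LYP-D3(BJ)/def2-SVP to B3LYP-D3(BJ)/def2-TZVP//B3LYP-D3(BJ)/def2-SVP, in electronic energy in the gas phase, raises the barrier, counted from the reactant at its lowest located minimum, by 1.1 kcal/mol. We then change both functional and basis set: going from B3LYP-D3(BJ)/def2-SVP to M06-2X/6-311+G(d,p)//B3LYP-D3(BJ)/def2-SVP, in electronic energy in the gas phase, moves the barrier, counted from the reactant at its lowest located minimum, by 1.0 kcal/mol: the two values count as about the same. One level remains: going from B3LYP-D3(BJ)/def2-SVP to ωB97X-D/def2-TZVP//B3LYP-D3(BJ)/def2-SVP, in electronic energy in the gas phase, raises the barrier, counted from the reactant at its lowest located minimum, by 2.4 kcal/mol.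

Now we write the barriers themselves in a column, in the same sequence of levels, with the level of the optimised structures at the head.

One set of structures, the saddle point and the minima on both sides as optimised at B3LYP-D3(BJ)/def2-SVP, gives a barrier in electronic energy above the reactant at its lowest located minimum in the gas phase of 17.7 kcal/mol at B3LYP-D3(BJ)/def2-SVP, 18.7 kcal/mol at B3LYP/def2-SVP, 18.8 kcal/mol at B3LYP-D3(BJ)/def2-TZVP, 18.7 kcal/mol at M06-2X/6-311+G(d,p) and 20.1 kcal/mol at ωB97X-D/def2-TZVP.

Now we turn to the two ends of the arrow, taking the levels in the same sequence. The calculation assigns the step a reaction energy of -42.7 kcal/mol at B3LYP-D3(BJ)/def2-SVP in the gas phase, in electronic energy, between the reactant and the product, each at its lowest located minimum. Beside that entry we write a reaction energy of -41.7 kcal/mol at B3LYP/def2-SVP//B3LYP-D3(BJ)/def2-SVP in the gas phase, in electronic energy, between the reactant and the product, each at its lowest located minimum. Next on the board comes a reaction energy of -43.1 kcal/mol at B3LYP-D3(BJ)/def2-TZVP//B3LYP-D3(BJ)/def2-SVP in the gas phase, in electronic energy, between the reactant and the product, each at its lowest located minimum. Then we have a reaction energy of -45.2 kcal/mol at M06-2X/6-311+G(d,p)//B3LYP-D3(BJ)/def2-SVP in the gas phase, in electronic energy, between the reactant and the product, each at its lowest located minimum. The column closes with a reaction energy of -46.0 kcal/mol at ωB97X-D/def2-TZVP//B3LYP-D3(BJ)/def2-SVP in the gas phase, in electronic energy, between the reactant and the product, each at its lowest located minimum.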